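In `[N-:2]=[N+:5]=[O:6].C[C:7](C)=[CH:4][N+](=O)[O-]>>C[C:7]1(C)[O:6][N:5]=[N:2][C@H:4]1[N+](=O)[O-]`, a nitro group and one hydrogen sit on C4, two methyl groups sit on C7, and a double bond joins C4 to C7. The step drawn here, read from left to right, is a 1,3-dipolar cycloaddition of nitrous oxide to an alkene. Nitrous oxide, `[N-:2]=[N+:5]=[O:6]`, is a chain of three atoms: N2 at one end carries a formal negative charge, the middle atom N5 carries a formal positive charge, and O6 stands at the other end, with a double bond drawn from N5 to each neighbour. The alkene is `C[C:7](C)=[CH:4][N+](=O)[O-]`. Two bonds form: O6-C7 joins the oxygen end of the chain to the carbon bearing the methyl groups, and N2-C4 joins the nitrogen end to the carbon bearing the nitro group. In the same step, O6-N5 drops to a single bond and C7-C4 drops to a single bond. The product, `C[C:7]1(C)[O:6][N:5]=[N:2][C@H:4]1[N+](=O)[O-]`, is a five-membered ring with the atoms C7, O6, N5, N2 and C4 in that order, and its one double bond within the ring lies between N5 and N2. Neither N2 nor N5 carries a formal charge in this structure. C4 is a stereocentre, drawn with one configuration. The barriers told here are electronic energies, all at B3LYP-D3(BJ)/def2-SVP; the geometries are those optimised in the gas phase, and a solvent model enters by single-point energies on them; barriers are heights above the separated molecules. For this step the calculation gives a barrier of 26.9 kcal/mol in a conductor-like polarizable continuum model of acetonitrile and of 25.4 kcal/mol in the SMD (solvation model based on density) continuum model of acetonitrile: the change of model shifts the barrier by -1.5 kcal/mol. Taking the 284 counted steps of the class together, the barrier shifts by a median of -1.5 kcal/mol, in eight of ten steps by -1.9 kcal/mol to -1.2 kcal/mol; this step, itself counted, lies within that span. Should a further step of the class come up, its barrier in the conductor-like model of acetonitrile less 1.5 kcal/mol stands for the one in the SMD model of acetonitrile, plus or minus 0.4 kcal/mol (so far does the span reach from its median); what the margin covers is the shift's spread among the counted steps, not a model's error. Put to this step, the rule gives 26.9 kcal/mol less 1.5 kcal/mol, or 25.4 kcal/mol: to the tenth the barrier computed in the SMD model of acetonitrile; without the 1.5 kcal/mol of the rule the gap is 1.5 kcal/mol.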